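Look at the groups on the reacting atoms as drawn here: `CCC[C@@H:3]1[O:2][O:7][O:5][CH2:1]1>>[O+:5]([O-:7])=[CH2:1].CCC[CH:3]=[O:2]`. As drawn, from left to right, this step is a cycloreversion of a primary ozonide to a carbonyl oxide and a carbonyl compound. Start with the reactant, `CCC[C@H:3]1[CH2:1][O:5][O:7][O:2]1`. What do you see? A five-membered ring of two carbons and three oxygens, with the three oxygens in an unbroken row. Which groups sit on the ring? Just one: a propyl group on C3. C3 also carries one hydrogen, O2 and C1, and those four different neighbours make it a stereocentre as drawn. C1 is a methylene carbon, with two hydrogens and with O5 and C3 as its ring neighbours. The central oxygen, O7, has O2 on one side and O5 on the other, and it carries nothing else. The reactant has no formal charges.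

Now, which bonds change? Two ring bonds break, and you can find them by asking where the two products part. C1-C3 breaks, and it is the only carbon-carbon bond in the ring. On the oxygen side, O7 has two oxygen neighbours, so which link goes? The drawing answers that: O7-O2 breaks, and O7 stays bonded to O5. The ring opens at these two places and two fragments result: one holds C1, O5 and O7, and the other holds C3 and O2 with the propyl group.

What is new in the products? O2-C3 rises to a double bond, and C3, with its propyl group and its hydrogen, is now the carbon of an aldehyde, `CCCC=O`. C1-O5 rises to a double bond as well, which gives the carbonyl oxide `[CH2:1]=[O+:5][O-:7]`: C1 keeps its two hydrogens, O5 carries a formal positive charge, and O7, now at the end of the chain, carries a formal negative charge.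

Counted from the reactant at its lowest located minimum; in this class one molecule passes through the saddle point; all at B3LYP-D3(BJ)/def2-SVP, geometries and harmonic frequencies too, as an ideal gas at 298.15 K and 1 atm. Added here are the changes in zero-point energy and thermal enthalpy and the entropy term, which is minus the temperature times the change in entropy. A correction of -2.4 kcal/mol leads from 19.0 kcal/mol in electronic energy to 16.6 kcal/mol in free energy. The entropy term alone comes to -0.5 kcal/mol: a single molecule keeps its translation and nearly all its rotation on the way to the saddle point. Over 32 counted reactions of the class: a median of -2.1 kcal/mol, -2.5 kcal/mol to -1.6 kcal/mol for four in five; here it lies inside that range. For a further reaction of the class: its electronic barrier less 2.1 kcal/mol, margin 0.5 kcal/mol: enough in at least four of five counted reactions. 19.0 kcal/mol less 2.1 kcal/mol leaves 16.9 kcal/mol; computed: 16.6 kcal/mol; the gap, 0.3 kcal/mol, lies inside the margin.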